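`Clc1cccc([C:4](=[CH:2]/[CH:3]=[CH2:1])/[CH:8]=[CH:11]\[CH3:5])c1`

H5-C5 has to break and H5-C1 has to form in this step: `Clc1cccc([C:4](=[CH:2]/[CH:3]=[CH2:1])/[CH:8]=[CH:11]\[CH3:5])c1>>Clc1cccc([C:4](/[CH:2]=[CH:3]\[CH3:1])=[CH:8]/[CH:11]=[CH2:5])c1`. As drawn, from left to right, this step is a [1,7]-sigmatropic hydrogen shift.

What does the molecule consist of? The carbons C1, C3, C2, C4, C8, C11 and C5 make up an open chain of seven, and the hydrogen H5 sits on one end of it. C5 is a methyl group bearing H5, and C1 at the other end is a methylene end. Three double bonds lie along the chain in the reactant: C3-C1, C4-C2 and C11-C8.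

What else sits at the reacting atoms? C4, the middle atom of the chain, carries a phenyl ring with a chlorine meta to the chain, and it has no hydrogen of its own. C2, C3, C8 and C11 each carry one hydrogen. As drawn, C3 and C8 stand cis across C4-C2, and C4 and C5 stand cis across C11-C8.

What happens to the bonds of the chain? H5 passes from C5 to C1. C3-C1, C4-C2 and C11-C8 each drop to a single bond. C5-C11, C8-C4 and C2-C3 each rise to a double bond.

What is new in the product? C1 now bears three hydrogens, the former H5 among them, and C5 bears two. The new double bond C2-C3 has C4 and C1 cis across it, and the new double bond C8-C4 has C2 and C11 cis across it. Read with the labels set aside, the two sides of the arrow are one and the same structure.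

Electronic energies in the gas phase, barriers from the reactant at its lowest located minimum; both levels on geometries from B3LYP-D3(BJ)/def2-SVP. Between B3LYP-D3(BJ)/def2-SVP and ωB97M-V/def2-TZVP this step's barrier moves by +6.3 kcal/mol: from 21.0 kcal/mol to 27.3 kcal/mol. Eight of ten of the 151 steps of its class computed alike show a move between +5.7 kcal/mol and +7.3 kcal/mol, with a median of +6.5 kcal/mol: this step lies inside that span. For a next step of this class computed alike: add the class's median to the barrier at B3LYP-D3(BJ)/def2-SVP and allow for 0.8 kcal/mol: so near the sum came to the barrier at ωB97M-V/def2-TZVP in eight of ten or more of these steps. This step's own sum, 27.5 kcal/mol, misses its barrier at ωB97M-V/def2-TZVP by 0.2 kcal/mol: within the allowance.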